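Look at the two structures before anything else. The hydrogen member starts from `Nc1cc[nH]c1`, the methyl member from `Cc1cc(N)c[nH]1`. With labels, the reaction of the hydrogen member reads `N[c:8]1[cH:3][cH:9][nH][cH:4]1>>N[C:8]1=[CH:3][CH:9]2N[CH:4]12`, and that of the methyl member reads `C[c:9]1[nH][cH:4][c:8](N)[cH:3]1>>C[C:9]12N[CH:4]1[C:8](N)=[CH:3]2`. You see a five-membered ring with one nitrogen in it. C4 and C9 are the two carbons next to that ring nitrogen, and C8 carries the amino group. What has to happen? A new bond C4-C9 forms across the ring, and the drawn product has a three-membered ring fused to a four-membered ring.

Where does the one change sit? It sits on C9, an atom that gains a bond. One member has a hydrogen there, the other a methyl group. Everything else is drawn alike.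

What would you expect from that alone? The forecaster reasoned that C9 gives up its conjugation on the way to the product. It pictured C9 with partial radical or cationic character while the new bond is still incomplete, and it thought that an alkyl group should stabilise such a centre more than a hydrogen does. The forecaster also expected the methyl group to be pressed by its in-plane neighbours in the reactant, and it thought that this pressure would ease as C9 leaves the plane. Against this it expected a penalty for placing a methyl-bearing carbon at a bridgehead shared by two small rings. The forecaster judged that the two helpful effects would outweigh the penalty, so the methyl member should have the lower barrier by a slight margin.

A word on how energies are counted: barriers are counted from the minimum at the reactant end of the path; unless something else is named they are given in electronic energy, in the gas phase, at ωB97M-V/def2-TZVP//B3LYP-D3(BJ)/def2-SVP. On the order of the two members, the blind forecast that the methyl member would have the lower barrier holds: the barrier in electronic energy above the minimum at the reactant end of the path at ωB97M-V/def2-TZVP//B3LYP-D3(BJ)/def2-SVP in the gas phase for the methyl member, 93.7 kcal/mol, is lower than that for the hydrogen member, 97.6 kcal/mol. The blind forecast of 1.5 kcal/mol for the gap by which the methyl member would lie below the other, both barriers taken in electronic energy above the minimum at the reactant end of the path at ωB97M-V/def2-TZVP//B3LYP-D3(BJ)/def2-SVP in the gas phase, came out 2.4 kcal/mol too small. From one member to the other, the barrier in electronic energy above the minimum at the reactant end of the path at ωB97M-V/def2-TZVP//B3LYP-D3(BJ)/def2-SVP in the gas phase of the methyl member lies 3.9 kcal/mol below that of the hydrogen member.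

Now to the transition states. How long is the new bond there? In the optimised structures, C4-C9 at the transition state of the hydrogen member, 2.00 Å, and C9-C4 at the transition state of the methyl member, 2.00 Å, are about the same. As for the place on the path, the transition state is central in both members. Where does the step end? The hydrogen member shows a reaction energy of 65.5 kcal/mol in electronic energy between the minima at the two ends of the path at ωB97M-V/def2-TZVP//B3LYP-D3(BJ)/def2-SVP in the gas phase for the hydrogen member. The methyl member shows a reaction energy of 64.5 kcal/mol in electronic energy between the minima at the two ends of the path at ωB97M-V/def2-TZVP//B3LYP-D3(BJ)/def2-SVP in the gas phase for the methyl member. Finally, the barriers at the level of the geometries. The calculation finds a barrier for the hydrogen member of 99.8 kcal/mol in electronic energy above the minimum at the reactant end of the path at B3LYP-D3(BJ)/def2-SVP in the gas phase. Beside it stands a barrier for the methyl member of 96.6 kcal/mol in electronic energy above the minimum at the reactant end of the path at B3LYP-D3(BJ)/def2-SVP in the gas phase.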